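Take the groups on the reacting atoms, in the reaction as drawn: `CC(C)(C)[S@:1]([S:9][CH3:7])=[O:5]>>[CH2:7]=[S:9].CC(C)(C)[S:1][OH:5]`. As drawn, from left to right, this step is a syn elimination of a thiosulfinate over five centres, giving a thiocarbonyl compound and a sulfenic acid. What sits on S1 in the reactant `[CH3:7][S:9][S@:1](=[O:5])C(C)(C)C`? A tert-butyl group, the oxygen O5 and the sulfur S9. What sits on S9? Besides S1, the methyl carbon C7, which carries H7 and two further hydrogens. Now you turn to the product side, where you find two molecules. One is `[CH2:7]=[S:9]`, the thiocarbonyl compound, with C7 joined to S9 and carrying two hydrogens. The other is `CC(C)(C)[S:1][OH:5]`, the sulfenic acid, with the tert-butyl group and O5 on S1 and the former H7 on O5. Which bond is new? H7-O5 forms, as H7 passes from C7 to O5. Which bonds are gone? H7-C7 breaks. S9-S1 breaks. C7-S9 rises to a double bond. S1-O5 drops to a single bond. The energies are electronic, in the gas phase; reaction energies are differences between the separate, relaxed molecules of the two sides; both levels are run on one set of geometries, from B3LYP-D3(BJ)/def2-SVP. The reaction energy of this step is 25.8 kcal/mol at M06-2X/def2-TZVP, 26.6 kcal/mol at ωB97M-V/def2-TZVP; that is a shift of +0.8 kcal/mol. In this class, with 83 steps counted, the shift has a median of +1.5 kcal/mol, eight of ten from +0.9 kcal/mol to +2.0 kcal/mol; among those counted, this step lies under that span. With a further step of this class in hand, its reaction energy at M06-2X/def2-TZVP plus 1.5 kcal/mol stands for the one at ωB97M-V/def2-TZVP, give or take 0.6 kcal/mol, as far as that span reaches from the median; it is the shift's spread that the margin measures: how near either level comes to the true value is another matter. This step by the rule: 25.8 kcal/mol plus 1.5 kcal/mol comes to 27.3 kcal/mol, against 26.6 kcal/mol at ωB97M-V/def2-TZVP; the difference, 0.7 kcal/mol, is outside the margin.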